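The two molecules can be read directly from their drawings. The first, `[CH2:8]=[N+:9]=[N-:7]`, is a chain of three atoms: a methylene carbon C8, a central nitrogen N9 that carries the formal positive charge, and a terminal nitrogen N7 that carries the formal negative charge. The second, `CC(C)[C:2](C)=[CH2:5]`, is an alkene whose two ends differ. C2 bears a methyl group and an isopropyl group, while C5 is an unsubstituted methylene end. In the product `CC(C)[C@:2]1(C)[CH2:8][N:9]=[N:7][CH2:5]1` the two partners are joined through two new single bonds. C8-C2 forms at the substituted carbon, and N7-C5 forms at the methylene end. C2-C5 drops to a single bond, and so does C8-N9, and the formal charges on the two nitrogens are gone. The product as drawn holds a ring of five members, in which C2 has become a quaternary carbon with four carbon neighbours.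

At the saddle point the reacting atoms form a ring of five atoms, C2, C5, N7, N9 and C8. The saddle point and the minima on both sides of it were optimised at B3LYP-D3(BJ)/def2-SVP, and every other level discussed below enters as a single point on those structures. Two matters are then open. How high is the barrier at the level of the geometries, and what does each of the other levels give for the same step? What does the reaction energy come to at each of them?

A convention is needed here: what follows is electronic energy at B3LYP-D3(BJ)/def2-SVP in the gas phase wherever nothing else is named, with each barrier counted from the separated molecules. For the barrier, keeping the structures of the saddle point and of the minima on both sides as B3LYP-D3(BJ)/def2-SVP gave them, the barrier in electronic energy above the separated molecules in the gas phase is 15.9 kcal/mol at B3LYP-D3(BJ)/def2-SVP, 23.5 kcal/mol at B3LYP/def2-SVP, 19.4 kcal/mol at ωB97M-V/def2-TZVP and 18.8 kcal/mol at ωB97X-D/def2-SVP.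

The reaction energies are taken in the same order of levels. The geometry's own level yields a reaction energy in electronic energy between the separate, relaxed molecules of the two sides at B3LYP-D3(BJ)/def2-SVP in the gas phase that comes to -31.4 kcal/mol. With the dispersion term left out, the calculation finds a reaction energy in electronic energy between the separate, relaxed molecules of the two sides at B3LYP/def2-SVP//B3LYP-D3(BJ)/def2-SVP in the gas phase that comes to -24.5 kcal/mol. Next comes a reaction energy in electronic energy between the separate, relaxed molecules of the two sides at ωB97M-V/def2-TZVP//B3LYP-D3(BJ)/def2-SVP in the gas phase that comes to -37.2 kcal/mol. The remaining single point has a reaction energy in electronic energy between the separate, relaxed molecules of the two sides at ωB97X-D/def2-SVP//B3LYP-D3(BJ)/def2-SVP in the gas phase that comes to -39.0 kcal/mol.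

What remains is the size of each difference in the barrier, stated for this one saddle point alone. As for the dispersion term, at B3LYP-D3(BJ)/def2-SVP, in electronic energy, the D3(BJ) dispersion term lowers the barrier, counted from the separated molecules, by 7.6 kcal/mol. For the first of the two remaining levels, set against B3LYP-D3(BJ)/def2-SVP, ωB97M-V/def2-TZVP//B3LYP-D3(BJ)/def2-SVP raises the barrier, counted from the separated molecules, by 3.5 kcal/mol, both in electronic energy in the gas phase. For the second, set against B3LYP-D3(BJ)/def2-SVP, ωB97X-D/def2-SVP//B3LYP-D3(BJ)/def2-SVP raises the barrier, counted from the separated molecules, by 2.9 kcal/mol, both in electronic energy in the gas phase.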